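The forecaster saw the structures, the bonds that change, the level and the medium, and it saw no number of the calculation. The reaction as drawn is `COC(=O)[c:2]1oc(=O)[cH:5][cH:1][cH:4]1.CO[C:8]#[CH:7]>>COC(=O)[C@@:2]12OC(=O)[C@@H:5]([CH:1]=[CH:4]1)[CH:7]=[C:8]2OC`. The step drawn here, read from left to right, is a Diels-Alder reaction of a 2-pyrone with an alkyne. Partner A is `COC(=O)[c:2]1[cH:4][cH:1][cH:5]c(=O)o1`, which bears C1, C2, C4 and C5, and partner B is `[CH:7]#[C:8]OC`, which bears C7 and C8.

C2 carries the ester group and the ring oxygen, and C5 stands next to the lactone carbonyl carbon. C8 carries the methoxy group, and C7 is the terminal alkyne carbon with its hydrogen. Two bonds form, C5-C7 and C2-C8. In the product C1-C4 is drawn as a double bond, C5-C1 and C4-C2 as single bonds, and C7-C8 as a double bond.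

The forecaster reasoned that the lactone carbonyl and the ester group should make the ring the accepting partner, and that the methoxy group should make the alkyne the donating one. It reasoned that C7 should be the nucleophilic end of the alkyne and that C8 should tolerate positive charge. The forecaster expected C5-C7 to be the shorter forming bond at the saddle point, since it would join the small terminal carbon to an unsubstituted ring carbon. C2-C8 was expected to be much longer, since it would couple two substituted carbons and would bring the methoxy group close to the ester group. The forecaster reasoned that the ring would have to give up its stabilization and that the alkyne would have to bend, while the match between the partners should lower the cost. The forecaster concluded that the saddle point should sit centrally between complex and product, with one bond partly made and the other far from formed.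

The optimised saddle point, with a single imaginary frequency of 513i cm-1, has C5-C7 at 2.24 Å at the transition state. The forecast of 2.15 Å for C5-C7 was 0.09 Å too short, which counts as a hit. The other forming bond appears as C2-C8 at 2.25 Å. The forecast of 2.45 Å for C2-C8 was 0.20 Å too long. The path closes with C5-C7 at 1.53 Å at the product end of the path and C2-C8 at 1.53 Å.

How far have the bonds come at the saddle point? Charges are IAO charges and bond orders are Wiberg bond orders in the IAO basis, at B3LYP-D3(BJ)/def2-SVP. The two new contacts carry a bond order of 0.32 for C5-C7 at the transition state and a bond order of 0.29 for C2-C8. Around the ring the structure has a bond order of 1.44 for C1-C4, a bond order of 1.40 for C5-C1 and a bond order of 1.36 for C4-C2. The alkyne unit stands at a bond order of 2.35 for C7-C8. C5-C7 has covered 33% of the way to its product bond order, and C2-C8 has covered 31% of the way to its product bond order. On average the two forming bonds stand at 32% of their change in bond order. As to where the saddle point lies on the path, the blind forecast that the transition state would be central does not hold: the saddle point is early.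

The timing of the two contacts comes next. The path runs in one stage, and along the path C5-C7 and C2-C8 change together. C5-C7 and C2-C8 are about equally far along at the transition state, with a synchronicity of 0.97 at the transition state. The motion across the saddle point is shared: of the stretching of the two forming bonds in the imaginary mode, C5-C7 makes up 47%, and of the stretching of the two forming bonds in the imaginary mode, C2-C8 makes up 53%. Among the frontier orbitals of the separate molecules, the gap from the HOMO of partner B to the LUMO of partner A at B3LYP-D3(BJ)/def2-SVP, 4.0 eV, is smaller than the gap from the HOMO of partner A to the LUMO of partner B at B3LYP-D3(BJ)/def2-SVP, 8.3 eV.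

The energies remain. The level is PBE0-D3(BJ)/def2-TZVP//B3LYP-D3(BJ)/def2-SVP in the gas phase and the energies are given in electronic energy, unless something else is named; a barrier is counted from the complex of the two partners. Over the whole step the calculation has a reaction energy in electronic energy between the minima at the two ends of the path at PBE0-D3(BJ)/def2-TZVP//B3LYP-D3(BJ)/def2-SVP in the gas phase that comes to -42.1 kcal/mol. The saddle-point shapes of the two partners come at a cost: the electronic distortion energy of partner A at B3LYP-D3(BJ)/def2-SVP in the gas phase, 18.1 kcal/mol, is larger than that of partner B, 14.4 kcal/mol. The calculation also has an electronic interaction energy of -15.1 kcal/mol between the two distorted partners at the transition state at B3LYP-D3(BJ)/def2-SVP in the gas phase. A continuum treatment of the surroundings enters next. Going from the gas phase to the SMD (solvation model based on density) continuum model of toluene at B3LYP-D3(BJ)/def2-SVP, in electronic energy, moves the barrier, counted from the separated molecules, by 0.3 kcal/mol, which counts as about the same. For the other solvent, going from the gas phase to a conductor-like polarizable continuum model of acetonitrile at B3LYP-D3(BJ)/def2-SVP, in electronic energy, raises the barrier, counted from the separated molecules, by 1.2 kcal/mol.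

The barrier from the complex comes last. On the geometries optimised at B3LYP-D3(BJ)/def2-SVP, the saddle point's and those of the minima on both sides, the barrier in electronic energy above the complex of the two partners in the gas phase comes to 27.1 kcal/mol at B3LYP-D3(BJ)/def2-SVP, 28.7 kcal/mol at B3LYP/6-31G(d), 26.4 kcal/mol at B3LYP-D3(BJ)/6-31G(d), 31.0 kcal/mol at ωB97X-D/6-311+G(d,p) and 24.0 kcal/mol at PBE0-D3(BJ)/def2-TZVP. The blind forecast of 23.0 kcal/mol for the barrier in electronic energy above the complex of the two partners at PBE0-D3(BJ)/def2-TZVP//B3LYP-D3(BJ)/def2-SVP in the gas phase was 1.0 kcal/mol too low, which counts as a hit.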